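Question: for the loss of carbon monoxide from `[H]/N=C(\OC)C(=O)NO`, what did a forecast made from the structures alone say of the barrier and of the transition state, and what does the calculation give?

The forecaster could see the drawn structures, the list of bonds that change, and the level and medium of the calculation. It could see no length, no bond order, no charge and no energy. The labelled reaction is `[H]/N=[C:7](\OC)[C:9](=[O:8])[NH:2]O>>[O+:8]#[C-:9].[H]/N=[C:7](\OC)[NH:2]O`. In the reactant the carbonyl carbon C9 is bonded to the imidate carbon C7, to the nitrogen N2 and to its oxygen O8. C7 carries a methoxy group and a doubly bonded imine nitrogen, and N2 carries a hydroxyl group. Between reactant and products C9-C7 breaks, N2-C9 breaks and N2-C7 forms. The products are `[C-:9]#[O+:8]` and `[H]/N=[C:7](/[NH:2]O)OC`. The three reacting atoms C7, C9 and N2 make up a ring of three atoms at the transition state.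

The forecaster pictured a shift of nitrogen from C9 to C7 in a single motion, with C9 and O8 leaving as carbon monoxide. It reasoned that the lone pair on N2 would lean toward C7 while both bonds to C9 stretch. The forecaster thought that the imine nitrogen on C7 could take up electron density as N2 approaches, and that this should help the shift. The forecaster judged that the hydroxyl oxygen on N2 should make that nitrogen a weaker nucleophile, and that giving up the amide conjugation at C9 should cost energy. It reasoned that carbon monoxide would be a poor leaving fragment until its two bonds are almost gone. The forecaster concluded that the barrier should be of the size it thought typical of gas-phase decarbonylations by way of three centres. For the geometry, the forecaster expected C9-C7 to be stretched to about the middle of its breaking, and it expected N2-C7 to be some distance from its final length. The forecaster argued that bond making and bond breaking should balance, so it expected a central transition state.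

The RGD1 data set reports no path followed from this saddle point at a DFT level; it assigned the saddle point to this reaction with a trained classifier. The saddle point and the energies are the set's: electronic energies at B3LYP-D3/TZVP in the gas phase, each side as the set optimised it, each molecule on its own. Ours, at B3LYP-D3(BJ)/def2-SVP on the set's geometries, are the bond orders (Wiberg, IAO basis) and the IAO charges.

At the three-membered ring the calculation gives N2-C7 at 1.74 Å and C9-C7 at 1.90 Å and N2-C9 at 1.52 Å at the transition state. The bond orders there are an N2-C7 bond order of 0.54 and a C9-C7 bond order of 0.43. On how far each has come: N2-C7 stands at 50% of its change in bond order, and C9-C7 stands at 51% of its change in bond order. For the third bond of the ring, N2-C9 stands at 28% of its change in bond order. For the energies the calculation gives a barrier of 84.3 kcal/mol above the reactant. Between the two sides it gives a reaction energy that comes to 13.4 kcal/mol. For the back reaction it gives a reverse barrier of 70.9 kcal/mol above the separate products.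

Now the verdicts, item by item. On the forming bond: the blind forecast of 1.95 Å for N2-C7 at the transition state was 0.21 Å too long. On the breaking carbon-carbon bond: the forecast of 2.05 Å for C9-C7 was 0.15 Å too long, which counts as a hit. On the place of the transition state: the blind forecast that the transition state would be central holds: this is a central transition state. On the energy: the blind forecast of 50.0 kcal/mol for the barrier was 34.3 kcal/mol too low.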